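Nothing gets taken on trust here, so start with the drawing alone. `N#Cc1cccc([C:1]([C:4]2=[C:7]([CH3:3])CCC2)=[O:6])c1>>N#Cc1cccc(/[C:1](=[C:4]2\CCC[C:7]2=[CH2:3])[OH:6])c1` The carbonyl carbon C1 carries O6, a benzene ring bearing a cyano group, and C4, a member of a five-membered ring. C4 is double-bonded to C7 in that ring, and C7 carries the methyl carbon C3. The other three ring atoms are plain methylene groups, and no label goes on them. H3 sits on C3 in the reactant. C3 and O6 are linked through C7, C4 and C1, so H3 moves between the two ends of that chain.

As drawn, from left to right, this step is a [1,5] sigmatropic shift of hydrogen from a methyl group, cis to the carbonyl group, to the oxygen of an enone or enal, giving a dienol.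

The drawing is explicit about the changes: H3-C3 breaks and H3-O6 forms. C3-C7 rises to a double bond and C4-C1 rises to a double bond, while C7-C4 drops to a single bond and C1-O6 drops to a single bond. On the right, C3 is a methylene group doubly bonded to C7, and O6 carries the former H3 as a hydroxyl group on C1. A drawing holds atoms and connections; distances and energies have to come from the calculation.

The terms need stating: unless something else is named, an energy here is an electronic energy at B3LYP-D3(BJ)/def2-SVP in the gas phase and a barrier is counted from the minimum at the reactant end of the path. Likewise, by bond order is meant the Wiberg bond order in the IAO basis, by charge the IAO charge.

Look at H3, with C3 on one side and O6 on the other: how far does it stand from each? 26% into the stretch of the path in which the bonds change, the electronic energy at B3LYP-D3(BJ)/def2-SVP in the gas phase stands at 18.6 kcal/mol above the minimum at the reactant end of the path; H3-O6 is 1.55 Å long (bond order 0.14), H3-C3 is 1.15 Å long (0.76).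

Where does the transition state lie? The transition state lies at 45% of the stretch of the path in which the bonds change.

How high does it stand? The calculation finds a barrier that comes to 27.7 kcal/mol in electronic energy above the minimum at the reactant end of the path at B3LYP-D3(BJ)/def2-SVP in the gas phase. Beside it stands a barrier that comes to 31.3 kcal/mol in electronic energy above the minimum at the reactant end of the path at ωB97M-V/def2-TZVP//B3LYP-D3(BJ)/def2-SVP in the gas phase.

How much of the change in bond order has been made at that point? The two forming and breaking bonds have made 54% of their change in bond order at the transition state, on average: by that measure (under 40% early, over 60% late) it is central; where it lies on the way, in per cent of the stretch, is another measure. Along the path the bonds change in one stage.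

Which atom, C3 or O6, stands closer to H3 once the saddle point is crossed? 51% into the stretch of the path in which the bonds change, the electronic energy at B3LYP-D3(BJ)/def2-SVP in the gas phase stands at 26.5 kcal/mol above the minimum at the reactant end of the path; H3-O6 is 1.14 Å long (bond order 0.54), H3-C3 is 1.48 Å long (0.31).

The path goes on beyond the point at 51% of that stretch: the energy there is still 14.3 kcal/mol above the minimum at the product end of the path. The calculation puts the step at a reaction energy of 12.2 kcal/mol in electronic energy between the minima at the two ends of the path at B3LYP-D3(BJ)/def2-SVP in the gas phase.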